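`C1CC1[C@H:8]1[CH:3]=[N:7][CH2:6]1`

Which bonds among C8, C3, N7 and C6 have to be made and broken in `C1CC1[C@H:8]1[CH:3]=[N:7][CH2:6]1>>C1CC1/[CH:8]=[CH:3]/[N:7]=[CH2:6]`? As drawn, from left to right, this step is a four-electron ring opening of a 1-azetine.

What is the reactant? It is a neutral four-membered ring of three carbons and one nitrogen. C3 and N7 share the double bond of the ring. N7 is joined by a single bond to C6, C6 by a single bond to C8, and C8 by a single bond to C3.

What is cut? C8-C6 breaks. That single bond joins the methylene carbon of the ring, C6, to its saturated ring carbon, C8. Both atoms stay in the molecule, linked now through C3 and N7 alone, and the four-membered ring is gone.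

What happens to the three links that remain? C8-C3 rises to a double bond. N7-C6 rises to a double bond. C3-N7 drops to a single bond.

What sits at the reacting atoms? C8 carries a hydrogen and a cyclopropyl group, and it is the one stereocentre of the reactant. C3 carries one hydrogen, C6 carries two, and N7 carries none. The bonds of the cyclopropyl group stand outside the list of changes, and the group stays attached to C8.

What is new in the product? It is an open chain with two double bonds flanking a central single bond. C8 is now an alkene carbon and a stereocentre no longer, and C6 is a terminal methylene on nitrogen. The new C8-C3 double bond is drawn trans, with the cyclopropyl group and N7 on opposite sides.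

On geometries from B3LYP-D3(BJ)/def2-SVP throughout: electronic energies in the gas phase, with barriers from the reactant at its lowest located minimum. At B3LYP/def2-SVP this step's barrier is 30.3 kcal/mol, at B3LYP-D3(BJ)/def2-SVP 30.4 kcal/mol: a move by +0.1 kcal/mol. For that change the class's median is -0.3 kcal/mol over 328 steps computed alike; eight of ten lie between -1.3 kcal/mol and +0.3 kcal/mol; this step lies inside that span. Between B3LYP/def2-SVP and B3LYP-D3(BJ)/def2-SVP the class's median move is small, -0.3 kcal/mol: on a next step of this class computed alike it is the allowance that counts: 1.0 kcal/mol around the barrier at B3LYP/def2-SVP with the median added, as in eight of ten or more of these steps. This step's own sum, 30.0 kcal/mol, misses its barrier at B3LYP-D3(BJ)/def2-SVP by 0.4 kcal/mol: within the allowance.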